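A: The forecaster thought first of a shift around a ring of six atoms. Here is the reactant, `CC(=O)[C@@H:6]([CH:4]=[CH2:9])[O:8][C:7](C)=[CH2:3]`, and here the product, `CC(=O)/[CH:6]=[CH:4]\[CH2:9][CH2:3][C:7](C)=[O:8]`. As drawn, C3-C9 forms and O8-C6 breaks. C7-O8 rises to a double bond, and C6-C4 rises to a double bond as well. C3-C7 drops to a single bond, and C4-C9 drops to a single bond.

B: Which groups sit on the reacting atoms?

A: C7 bears a methyl group. C6 bears an acetyl group, and in the product that acetyl group is joined to the new C6-C4 double bond. The reacting atoms form a ring of six atoms at the transition state, in the chair shape, with the carbonyl of that acetyl group s-cis to the forming C6-C4 double bond.

B: What did the forecaster make of the methyl group?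

A: The forecaster reasoned that the methyl group on C7 would support positive character at the carbon that becomes the carbonyl carbon. It reasoned that this should loosen the breaking bond and keep the forming bond long.

B: And the acetyl group?

A: The forecaster argued that the acetyl group would stabilise the allylic fragment as the oxygen departs. That should push bond breaking further along than bond forming, and it should bring the barrier below that of the unsubstituted parent. The forecaster thought that the chair leading to the cis alkene would put the acetyl group in a pseudo-axial place, and that this would give back part of the benefit.

B: So where would the transition state stand along the way?

A: The forecaster judged that the release of energy on making a ketone and a conjugated enone should pull it toward the reactant side. It reasoned that the stretched carbon-oxygen bond would pull the other way. The guessed position was central.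

B: Then to the geometry. How long is the breaking bond at the saddle point?

A: It starts with O8-C6 measuring 1.43 Å at the reactant end of the path. The optimised saddle point has O8-C6 measuring 1.90 Å at the transition state. On that bond, the forecast of 2.00 Å for O8-C6 was 0.10 Å too long, which counts as a hit.

B: And the new carbon-carbon bond?

A: The same structure shows C3-C9 measuring 2.50 Å, against C3-C9 measuring 1.55 Å at the product end of the path. The blind forecast of 2.25 Å for C3-C9 at the transition state was 0.25 Å too short.

B: Lengths are one yardstick. What do the bond orders say, and of which kind are they?

A: A word on definitions: the charges are IAO charges and the bond orders are of Wiberg's kind, in the IAO basis, at B3LYP-D3(BJ)/def2-SVP. The calculation finds an O8-C6 bond order of 0.45 at the transition state and a C3-C9 bond order of 0.24. The four bonds that only change order stand in between their drawn values: a C7-O8 bond order of 1.31, a C6-C4 bond order of 1.30 and a C3-C7 bond order of 1.55. The remaining one has a C4-C9 bond order of 1.62.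

B: How far has each of the two main bonds come?

A: In terms of progress, O8-C6 stands at 52% of its change in bond order, and C3-C9 stands at 25% of its change in bond order. For the pair, on average the two forming and breaking bonds stand at 39% of their change in bond order.

B: Which brings us to the position of the saddle point.

A: Regarding its place on the path, the blind forecast that the transition state would be central does not hold: the transition state is early.

B: Does the path pause anywhere?

A: In the calculation, the path runs in one stage, and along the path C3-C9 lags behind O8-C6.

B: What about the oxygen while it leaves C6?

A: Its charge goes from -0.36 e on O8 at the reactant end of the path to -0.43 e on O8 at the transition state.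

B: Now the energies. From where are they counted?

A: The convention is this: barriers are counted from the reactant at its lowest located minimum; unless something else is named they are given in electronic energy, in the gas phase, at ωB97M-V/def2-TZVP//B3LYP-D3(BJ)/def2-SVP. The whole step comes with a -20.9 kcal/mol reaction energy in electronic energy between the separate, relaxed molecules of the two sides at ωB97M-V/def2-TZVP//B3LYP-D3(BJ)/def2-SVP in the gas phase.

B: Does a surrounding medium move the barrier?

A: For the polar case, going from the gas phase to the SMD (solvation model based on density) continuum model of acetonitrile at B3LYP-D3(BJ)/def2-SVP, in electronic energy, moves the barrier, counted from the reactant at its lowest located minimum, by 0.9 kcal/mol, which counts as about the same. For the other medium, going from the gas phase to the SMD (solvation model based on density) continuum model of toluene at B3LYP-D3(BJ)/def2-SVP, in electronic energy, moves the barrier, counted from the reactant at its lowest located minimum, by 0.5 kcal/mol, which counts as about the same.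

B: How high is the barrier itself, then?

A: The other functionals give their own values, among them a barrier of 24.1 kcal/mol in electronic energy above the reactant at its lowest located minimum at B3LYP-D3(BJ)/def2-SVP in the gas phase. Another is a barrier of 27.7 kcal/mol in electronic energy above the reactant at its lowest located minimum at PBE0-D3(BJ)/def2-TZVP//B3LYP-D3(BJ)/def2-SVP in the gas phase. The reference value is a barrier of 32.1 kcal/mol in electronic energy above the reactant at its lowest located minimum at ωB97M-V/def2-TZVP//B3LYP-D3(BJ)/def2-SVP in the gas phase.

B: And against that value?

A: For this height, the blind forecast of 28.0 kcal/mol for the barrier in electronic energy above the reactant at its lowest located minimum at ωB97M-V/def2-TZVP//B3LYP-D3(BJ)/def2-SVP in the gas phase was 4.1 kcal/mol too low.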